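A: Here is the step as drawn: `Fc1ccc(/[CH:8]=[CH:5]/[CH2:2][N:6]=[N+:1]=[N-:9])cc1>>Fc1ccc([C@H:8]([N:9]=[N+:1]=[N-:6])[CH:5]=[CH2:2])cc1`. On the left, C8 carries the fluorophenyl ring and is joined by a double bond to C5. C5 is joined to the methylene carbon C2, and C2 carries the azide group through N6.

B: And on the right?

A: C8 carries the ring and the azide group, now bound through N9, the terminal nitrogen of the left-hand structure. N9-C8 forms and N6-C2 breaks. C2-C5 rises to a double bond and C5-C8 drops to a single bond, which leaves C2 as a methylene end. The step drawn here, read from left to right, is a [3,3]-sigmatropic shift of an allylic azide (Winstein rearrangement).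

B: Then what is open? How high is the saddle point, from which zero is it counted, and how far does the figure move with the level?

A: We need a convention for that: barriers are counted from the reactant at its lowest located minimum; unless something else is named they are given in electronic energy, in the gas phase, at ωB97M-V/def2-TZVP//B3LYP-D3(BJ)/def2-SVP. For this saddle point the calculation finds a barrier in electronic energy above the reactant at its lowest located minimum at ωB97M-V/def2-TZVP//B3LYP-D3(BJ)/def2-SVP in the gas phase that comes to 27.9 kcal/mol.

B: The minimum at the reactant end of the path is a starting point of its own. What does the count give from there?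

A: The path has a barrier in electronic energy above the minimum at the reactant end of the path at ωB97M-V/def2-TZVP//B3LYP-D3(BJ)/def2-SVP in the gas phase that comes to 27.9 kcal/mol.

B: Now keep the geometries and change the level. What does each one give?

A: The barrier in electronic energy above the reactant at its lowest located minimum in the gas phase, always with the saddle point and the minima on both sides as optimised at B3LYP-D3(BJ)/def2-SVP, comes to 25.1 kcal/mol at B3LYP-D3(BJ)/def2-SVP, 29.0 kcal/mol at PBE0-D3(BJ)/def2-SVP, 26.5 kcal/mol at PBE0-D3(BJ)/def2-TZVP, 29.1 kcal/mol at ωB97X-D/6-311+G(d,p) and 27.9 kcal/mol at ωB97M-V/def2-TZVP.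

B: And what is each shift against the level of the geometry itself?

A: Set against B3LYP-D3(BJ)/def2-SVP, PBE0-D3(BJ)/def2-SVP//B3LYP-D3(BJ)/def2-SVP raises the barrier, counted from the reactant at its lowest located minimum, by 3.9 kcal/mol, both in electronic energy in the gas phase. Next, set against B3LYP-D3(BJ)/def2-SVP, PBE0-D3(BJ)/def2-TZVP//B3LYP-D3(BJ)/def2-SVP raises the barrier, counted from the reactant at its lowest located minimum, by 1.4 kcal/mol, both in electronic energy in the gas phase. For the third comparison, set against B3LYP-D3(BJ)/def2-SVP, ωB97X-D/6-311+G(d,p)//B3LYP-D3(BJ)/def2-SVP raises the barrier, counted from the reactant at its lowest located minimum, by 4.0 kcal/mol, both in electronic energy in the gas phase.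

B: Where does the step lead?

A: The path shows a 4.5 kcal/mol reaction energy in electronic energy between the minima at the two ends of the path at B3LYP-D3(BJ)/def2-SVP in the gas phase. It also shows a 2.6 kcal/mol reaction energy in electronic energy between the minima at the two ends of the path at ωB97M-V/def2-TZVP//B3LYP-D3(BJ)/def2-SVP in the gas phase.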